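Start with the bonds that have to be made and broken: in `FC(F)(F)[C:5](=[NH:3])[O:9][CH2:1]/[CH:4]=[CH:6]/c1ccco1>>FC(F)(F)[C:5]([NH:3][C@@H:6](c1ccco1)[CH:4]=[CH2:1])=[O:9]`, N3-C6 forms and O9-C1 breaks. The step drawn here, read from left to right, is a [3,3]-sigmatropic rearrangement of an allylic imidate to an amide (the Overman type).

What are you looking at on the left? The reactant, `[NH:3]=[C:5]([O:9][CH2:1]/[CH:4]=[CH:6]/c1ccco1)C(F)(F)F`, is an open chain with a furan ring at one end. C5 is the imidate carbon: it carries the trifluoromethyl group, a double bond to N3 and a single bond to O9. N3 bears one hydrogen. From O9 the chain runs to C1, a methylene carbon, and on to C4, which is joined by a double bond to C6. Across that double bond, C1 and the furan ring are drawn trans. C6 bears one hydrogen and the five-membered furan ring, attached through the ring carbon next to the ring oxygen.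

Now count along the chain from N3 to C6: you pass C5, O9, C1 and C4. What else must change along that path? C5-O9 rises to a double bond and N3-C5 drops to a single bond. At the other end, C1-C4 rises to a double bond and C4-C6 drops to a single bond. At the saddle point the reacting atoms N3, C5, O9, C1, C4 and C6 form a ring of six atoms, and that ring is a chair.

And what is new in the product, `[CH2:1]=[CH:4][C@@H:6]([NH:3][C:5](=[O:9])C(F)(F)F)c1ccco1`? O9 is now a carbonyl oxygen on C5, and N3 is an amide nitrogen joined to C5 and C6. C6 is a stereocentre bearing N3, the furan ring, C4 and one hydrogen, and C1 is a terminal methylene carbon.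

On geometries from B3LYP-D3(BJ)/def2-SVP throughout: electronic energies in the gas phase, with barriers from the reactant at its lowest located minimum. This step's barrier is 35.6 kcal/mol at B3LYP/def2-SVP and 31.6 kcal/mol at B3LYP-D3(BJ)/def2-SVP: it moves by -4.0 kcal/mol. The class's own record, 85 steps computed alike: a median move of -3.4 kcal/mol, eight of ten from -5.6 kcal/mol to -2.1 kcal/mol: this step lies inside that span. For a next step of this class computed alike: add the class's median to the barrier at B3LYP/def2-SVP and allow for 2.2 kcal/mol: so near the sum came to the barrier at B3LYP-D3(BJ)/def2-SVP in eight of ten or more of these steps. Tried on this step: 32.2 kcal/mol expected, 31.6 kcal/mol found at B3LYP-D3(BJ)/def2-SVP: off by 0.6 kcal/mol, inside the allowance.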